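The methyl member: `CC(=O)Oc1cccc([C:2]#[N+:7][S-:3])c1.C[CH:1]=[CH2:5]>>CC(=O)Oc1cccc([C:2]2=[N:7][S:3][CH2:5][C@@H:1]2C)c1`. The methoxy member: `CC(=O)Oc1cccc([C:2]#[N+:7][S-:3])c1.CO[CH:1]=[CH2:5]>>CO[C@@H:1]1[C:2](c2cccc(OC(C)=O)c2)=[N:7][S:3][CH2:5]1`. As drawn, from left to right, either reaction is a 1,3-dipolar cycloaddition of a nitrile sulfide to an alkene.

The same nitrile sulfide enters both the methyl member and the methoxy member. Its chain of C2, N7 and S3 is attached to a benzene ring at C2; N7 carries a formal positive charge, S3 a formal negative one, and C2-N7 is drawn as a triple bond. Meta to C2, the benzene ring bears an acetate ester, attached through its phenolic oxygen; this ester lies outside the reacting atoms. The partner in each member is a monosubstituted alkene with the double bond C1-C5, in which C5 is a terminal methylene carbon and C1 holds one hydrogen and the substituent. Two bonds form in both reactions: C2-C1 and S3-C5. No bond breaks as drawn. C1-C5 drops to a single bond, and C2-N7 is a double bond in the product. N7 stays attached to S3, and neither atom carries a formal charge in the product. The one change between the members is the group on C1: a methyl group in the methyl member, and in the methoxy member a methoxy group, joined to C1 through its oxygen. That group sits directly on an atom that gains a bond. Each product holds a five-membered ring of one sulfur, one nitrogen and three carbons. Around it run C2, N7, S3, C5 and C1, with the aryl ring on C2 and the varied group on C1, a stereocentre as drawn.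

A gap is called only where it is larger than 1.0 kcal/mol; one set of geometries, from the gas phase, serves both media; the kind of energy and the level stay the same throughout: electronic energy, at B3LYP-D3(BJ)/def2-SVP; both members' barriers are counted from the separated molecules. In the gas phase the calculation gives 5.4 kcal/mol for the methyl member and 7.4 kcal/mol for the methoxy member; between the two lies a gap of 2.0 kcal/mol, the methyl member being the lower. The methyl member's barrier stands at 6.2 kcal/mol and the methoxy member's at 8.9 kcal/mol in a conductor-like polarizable continuum model of toluene; the methyl member's is the lower by 2.7 kcal/mol. The barriers move by +0.8 kcal/mol for the methyl member and by +1.5 kcal/mol for the methoxy member between the gas phase and the conductor-like model of toluene; taken as the methoxy member's barrier less the methyl member's, the gap is +2.0 kcal/mol in the gas phase and +2.7 kcal/mol in the conductor-like model of toluene, a move of 0.7 kcal/mol. For the 522 pairs counted in this class, which 364 reactions make up, the sizes of the moves have these medians: 1.5 kcal/mol for a barrier, 0.3 kcal/mol for a gap; for eight of ten gaps the move is 0.6 kcal/mol or less; counted over the 284 pairs whose gap is called in the gas phase: the same order in the conductor-like model of toluene in 258, the other order in none, too close to call in 26; this pair is one of those counted. For a further pair of this class, the gap in the conductor-like model of toluene is estimated as the gap in the gas phase, plus or minus 0.6 kcal/mol in eight cases of ten; the barriers themselves move at least twice as far: 1.5 kcal/mol in the median against 0.3 kcal/mol; how true the continuum model is lies outside these numbers. For this pair the gap's move is 0.7 kcal/mol: beyond the 0.6 kcal/mol that covers eight cases of ten; the pair's order holds: the methyl member has the lower barrier in the gas phase and in the conductor-like model of toluene.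

How often such an estimate holds was counted on some computed cases of the class; for further cases it may hold less often.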